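`O[C:5](O)=[CH2:8].C[CH2:6][CH3:9]`

At the saddle point the reacting atoms C5, H6, C6, C9, H9 and C8 form a ring of six atoms, and every bond that changes lies in it. The step is `O[C:5](O)=[CH2:8].C[CH2:6][CH3:9]>>C[CH:6]=[CH2:9].O[CH:5](O)[CH3:8]`. Propane, `C[CH2:6][CH3:9]`, carries H6 on C6 and H9 on the neighbouring C9. The partner `O[C:5](O)=[CH2:8]` has a double bond joining C5, which bears two hydroxyl groups, to the methylene carbon C8. Two hydrogen atoms cross from one molecule to the other. C6-H6 breaks, and H6-C5 forms. C9-H9 breaks, and H9-C8 forms. Between the two carbons that give up hydrogen, C6-C9 rises to a double bond, which leaves propene, `C=CC`. Between the two carbons that receive hydrogen, C5-C8 drops to a single bond, which leaves `CC(O)O`. The count of bonds is therefore balanced as drawn: two bonds from carbon to hydrogen are given up and two are made, one carbon-carbon double bond is given up and one is made.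

The drawn structures say which bonds change, but they carry no energy. How high does the saddle point lie above the two separate molecules? How far does that height depend on the level at which it is evaluated? The saddle point and the minima on both sides were optimised once, and each further level is a single point on those structures. For what comes next, the level is B3LYP-D3(BJ)/def2-SVP in the gas phase and the energies are given in electronic energy, unless something else is named; a barrier is counted from the separated molecules.

The shifts come before the heights. Keeping the same basis set, set against B3LYP-D3(BJ)/def2-SVP, B3LYP/def2-SVP//B3LYP-D3(BJ)/def2-SVP raises the barrier, counted from the separated molecules, by 4.9 kcal/mol, both in electronic energy in the gas phase. For the remaining level, set against B3LYP-D3(BJ)/def2-SVP, ωB97M-V/def2-TZVP//B3LYP-D3(BJ)/def2-SVP raises the barrier, counted from the separated molecules, by 8.0 kcal/mol, both in electronic energy in the gas phase.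

The heights themselves are taken in the same order of levels. At the geometry's own level the calculation finds a 51.8 kcal/mol barrier in electronic energy above the separated molecules at B3LYP-D3(BJ)/def2-SVP in the gas phase. The first single point yields a 56.7 kcal/mol barrier in electronic energy above the separated molecules at B3LYP/def2-SVP//B3LYP-D3(BJ)/def2-SVP in the gas phase. The second single point yields a 59.8 kcal/mol barrier in electronic energy above the separated molecules at ωB97M-V/def2-TZVP//B3LYP-D3(BJ)/def2-SVP in the gas phase.

What remains is the energy balance between the two sides of the equation. The optimised structures give a reaction energy of 4.9 kcal/mol in electronic energy between the separate, relaxed molecules of the two sides at B3LYP-D3(BJ)/def2-SVP in the gas phase. Next stands a reaction energy of 5.0 kcal/mol in electronic energy between the separate, relaxed molecules of the two sides at B3LYP/def2-SVP//B3LYP-D3(BJ)/def2-SVP in the gas phase. The series closes with a reaction energy of 3.1 kcal/mol in electronic energy between the separate, relaxed molecules of the two sides at ωB97M-V/def2-TZVP//B3LYP-D3(BJ)/def2-SVP in the gas phase.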